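Take nothing on trust and start at the reactant end of the path, with the two molecules as drawn and every bond still in its place: `C1CC1[NH2+:9][BH3-:8].Clc1cccc([N:4]=[CH2:6])c1>>C1CC1[NH:9][BH2:8].Clc1cccc([NH:4][CH3:6])c1`. What does the drawing really say? On the left, N9 carries the cyclopropyl ring, H9 and B8, and it bears the formal positive charge. B8 carries H8 and two other hydrogens, and it bears the formal negative charge. Beside this molecule lies its partner, in which N4 is doubly bonded to the methylene carbon C6 and singly bonded to a benzene ring with a chlorine on it.

Now compare the two sides, atom by atom. H9 leaves N9 and is drawn on N4. H8 leaves B8 and is drawn on C6. So two bonds form, H9-N4 and H8-C6, and two break, H9-N9 and B8-H8. C6-N4 drops to a single bond. On the right, N9 and B8 stay joined, and neither is drawn with a formal charge.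

As drawn, from left to right, this step is a transfer of two hydrogens from an amine borane to an imine.

Distances and energies lie outside a drawing, and those have to come from the calculation. The setting, unless another is named: electronic energy, B3LYP-D3(BJ)/def2-SVP, the gas phase, with a barrier measured from the complex of the two partners. By bond order is meant the Wiberg bond order in the IAO basis, by charge the IAO charge.

Two hydrogens change partners, and a sceptic asks for distances. Where do H9 and H8 stand, with N4 and C6 as their new partners? 3% of the way along the stretch of the path in which the bonds change, the electronic energy at B3LYP-D3(BJ)/def2-SVP in the gas phase lies 5.6 kcal/mol above the complex of the two partners; H9-N4 measures 1.78 Å (bond order 0.10), H8-C6 measures 2.06 Å (0.06), H9-N9 measures 1.04 Å (0.79), B8-H8 measures 1.24 Å (0.90).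

One point of the path is only one point. Where along that stretch is the transition state? The transition state lies at 48% of the stretch of the path in which the bonds change.

A place on the path is one measure. How far have the bond changes come there? Judged by how far the bond changes have come at the transition state, 37% on average (under 40% early, over 60% late), the transition state is early; the per cent of the stretch says where it lies on the way, which is another measure.

And how high is the transition state? The climb comes out as a 12.5 kcal/mol barrier above the complex of the two partners, in electronic energy at B3LYP-D3(BJ)/def2-SVP in the gas phase. Set next to it stands a 17.7 kcal/mol barrier above the complex of the two partners, in electronic energy at ωB97M-V/def2-TZVP//B3LYP-D3(BJ)/def2-SVP in the gas phase.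

The path runs in one stage.

Now to the other side of the transition state, and to the four labelled bonds again. Do H9 and H8 really belong to N4 and C6 there, and what is left of H9-N9 and B8-H8? 74% of the way along the stretch of the path in which the bonds change, the electronic energy at B3LYP-D3(BJ)/def2-SVP in the gas phase lies 7.2 kcal/mol below the complex of the two partners; H9-N4 measures 1.04 Å (bond order 0.78), H8-C6 measures 1.14 Å (0.80), H9-N9 measures 1.68 Å (0.12), B8-H8 measures 1.67 Å (0.15).

The path goes on beyond the point at 74% of that stretch: the energy there is still 24.7 kcal/mol above the minimum at the product end of the path. The calculation finds a reaction energy of -31.9 kcal/mol between the minima at the two ends of the path, in electronic energy at B3LYP-D3(BJ)/def2-SVP in the gas phase.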